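`C[C@@H:7]1N=C[O:3][CH2:1]1`

On C7 of this step's reactant sit a methyl group, a hydrogen and the ring nitrogen; on its neighbour C1 sit two hydrogens, one of them H1, and the ring oxygen O3: `C[C@@H:7]1N=C[O:3][CH2:1]1>>C[CH2:7]/N=C\[O+:3]=[CH-:1]`. What is called its class here: steps of two public data sets, computed anew, whose bonds form, break and change in order between the same elements and in the same pattern as this one's.

What is the reactant? It is an oxazoline, a five-membered ring of three carbons, one nitrogen and one oxygen. The ring holds one double bond, which joins the nitrogen to the carbon between nitrogen and oxygen. That carbon bears a hydrogen of its own. C7 is the one stereocentre of the molecule.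

Which bonds change between the named atoms? H1 passes from C1 to C7: C1-H1 breaks and C7-H1 forms. C7-C1, the ring bond between the two reacting carbons, breaks in the same step. C1-O3 rises to a double bond.

What do the reacting atoms form at the saddle point? C7, C1 and H1, three of the four named atoms, form a ring there. C1-O3 is the changing bond that lies outside this ring.

What is new in the product? The five-membered ring of the reactant is gone, and the product is an open chain. C7 now bears two hydrogens, the former H1 among them, and with its methyl group it makes an ethyl group on the nitrogen. C1 bears one hydrogen, a double bond to O3 and a formal negative charge. O3 bears a formal positive charge, and the molecule as a whole is neutral, as the reactant is.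

Counted from the minimum at the reactant end of the path: electronic energies, gas phase, geometries from B3LYP-D3(BJ)/def2-SVP throughout.

This step's barrier is 85.5 kcal/mol at B3LYP/def2-SVP and 85.4 kcal/mol at B3LYP-D3(BJ)/def2-SVP: it moves by -0.1 kcal/mol. Of its class 223 steps are computed alike: for them that move has a median of -0.3 kcal/mol, and eight of ten lie between -0.6 kcal/mol and +0.2 kcal/mol: this step lies inside that span. The class's median move, -0.3 kcal/mol, is small: what counts on a next step of this class computed alike is the allowance: the barrier at B3LYP/def2-SVP with the median added came within 0.5 kcal/mol of the barrier at B3LYP-D3(BJ)/def2-SVP in eight of ten or more of these steps. This step's own sum, 85.2 kcal/mol, misses its barrier at B3LYP-D3(BJ)/def2-SVP by 0.2 kcal/mol: within the allowance; taken as it is, the barrier at B3LYP/def2-SVP misses that at B3LYP-D3(BJ)/def2-SVP by 0.1 kcal/mol; this step is itself among the 223 steps counted.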